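The first reaction is `O[CH:10]=[O:7].N/[CH:3]=[CH:5]\N>>N[C@H:3]1[C@@H:10](O)[O:7][C@H:5]1N`, and the second reaction is `[H]/[O+:6]=[C-:1]/[C:12](=C)/[C:4](N)=N/C>>C=[C:12]=[C:1]([OH:6])/[C:4](N)=N/C`. They share no molecule.

Two molecules go into the first reaction. One is formic acid, `O[CH:10]=[O:7]`: its carbon C10 bears a hydrogen, a hydroxyl group and the doubly bonded oxygen O7. The other is an alkene, `N/[CH:3]=[CH:5]\N`: C3 and C5 are joined by a double bond, each bears one hydrogen and one amino group, and the two amino groups are drawn on the same side of the double bond. In the product `N[C@H:3]1[C@@H:10](O)[O:7][C@H:5]1N` the carbonyl group and the alkene are joined at both ends. C3-C10 forms and C5-O7 forms. C5-C3 drops to a single bond, and C10-O7 drops to a single bond. No bond of the drawing breaks. The product is a four-membered ring of three carbons and one oxygen, an oxetane. C3 and C5 keep their amino groups, and C10 keeps its hydroxyl group. C10 now carries two oxygens, the ring oxygen O7 and the hydroxyl oxygen, while C5 carries the ring oxygen and a nitrogen. C3, C5 and C10 are stereocentres in the product, where the starting molecules had none. The four reacting atoms form a ring of four atoms at the transition state. All barriers here stand at ωB97M-V/def2-TZVP on geometries from B3LYP-D3(BJ)/def2-SVP in the gas phase; the first reaction's barriers are counted from the separated molecules, the second's from the minimum at the reactant end of the path. Zero-point and thermal terms come from a frequency calculation at B3LYP-D3(BJ)/def2-SVP, at 298.15 K. The barrier of the first reaction, kind by kind, in kcal/mol: 31.3 (electronic energy), 33.2 (with zero-point energy), 31.7 (enthalpy), 46.1 (free energy, harmonic, 1 atm), 43.9 (free energy, low modes after Grimme, 1 M).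

One molecule goes into the second reaction, `[H]/[O+:6]=[C-:1]/[C:12](=C)/[C:4](N)=N/C`. It is an open chain. C1 is drawn with a formal negative charge and a double bond to O6, which bears a hydrogen and a formal positive charge. C1 has one other neighbour, C12. C12 bears a terminal methylene group through a double bond, and it bears the carbon C4. C4 is the carbon of an amidine group: it holds an amino group and a double bond to a nitrogen that carries a methyl group. In the product `C=[C:12]=[C:1]([OH:6])/[C:4](N)=N/C` the amidine group has moved from C12 to the neighbouring C1. C4-C1 forms and C4-C12 breaks. C1-O6 drops to a single bond, and C1-C12 rises to a double bond. Both formal charges are gone. C12 now holds two double bonds, one to the methylene group and one to C1; the product is an allene. C1 bears a hydroxyl group and the amidine group. Three of the four labelled atoms form a ring at the transition state, and a bond that changes lies outside it. The barrier of the second reaction, kind by kind, in kcal/mol: 31.6 (electronic energy), 29.9 (with zero-point energy), 29.7 (enthalpy), 30.6 (free energy, harmonic, 1 atm), 30.3 (free energy, low modes after Grimme, 1 M). From 1 atm to 1 M: the first reaction's free-energy barrier, in which two molecules become one saddle point, falls by 1.9 kcal/mol at 298.15 K (RT ln 24.46); the second reaction's, in which one species goes in, stays as it is. Apart from the standard state, the last step moves the first reaction's barrier by about -0.3 and the second's by about -0.4 kcal/mol: the low modes' treatment after Grimme.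

Read off the drawings, the two reactions have several things in common. Both are built from carbon, hydrogen, nitrogen and oxygen alone. Both carry amino groups on carbons whose bonds change. In both, a carbon-oxygen bond drawn double at the start is drawn single at the end, and the product holds a hydroxyl group whose oxygen-hydrogen bond was there from the start. In both, a new carbon-carbon bond is made, and one molecule comes out. They also differ in many respects. The ring closure makes two bonds and breaks none; the shift makes one and breaks one. The oxetane is a ring with three stereocentres; the allene is an open chain, like the molecule it comes from. Formic acid and the diaminoalkene are drawn without formal charges; the molecule of the second reaction starts with two, and they vanish. The carbon-carbon double bond of the alkene ends single, whereas a carbon-carbon single bond of the chain ends double.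

Counting what goes in, the first reaction starts from two molecules, the second reaction from one; in neither is a hydrogen among the atoms whose bonds form or break. With formic acid and the diaminoalkene joined in one saddle-point structure and the amidine-bearing chain alone in its own, going from enthalpy to free energy (harmonic, 1 atm) moves the first reaction's barrier by +14.4 and the second reaction's by +0.9 kcal/mol: the first reaction's step is the higher by 13.5 kcal/mol. Two molecules are one structure at the saddle point where C3-C10 and C5-O7 form. The first reaction's step from enthalpy to free energy (harmonic, 1 atm), +14.4 kcal/mol, by its parts: +10.6 from translation, +4.9 from rotation, -1.1 kcal/mol from vibrations. The migration of C4 takes place within one molecule, which is still one structure at its saddle point. Of the second reaction's step of +0.9 kcal/mol from enthalpy to free energy (harmonic, 1 atm), translation gives 0.0, rotation 0.0, the vibrations +0.9 kcal/mol. For the ring closure from two molecules and the shift within one, of the two steps from enthalpy to free energy, the motion of whole molecules (translation and rotation) gives +15.5 in the first reaction and 0.0 kcal/mol in the second reaction: in the first reaction the vibrations give back a part of what the lost motion costs. In the computed pair of ring closure and shift, the step from enthalpy to free energy is the higher for the reaction from two molecules, as in 100 of 100 pairs of this kind. At the saddle point the two partners are one structure: what were free motions of two whole molecules are vibrations of one; that costs entropy, and so free energy at 298.15 K. The bonds that form or break in both reactions join carbon to carbon or carbon to oxygen, and zero-point energy shifts the second reaction's barrier by -1.7 and the first reaction's by +1.9 kcal/mol; 3.6 kcal/mol lies between the two steps, and the lower one is the second reaction's. For the oxetane formation and the allene formation, in electronic energy the two barriers lie within 1.0 kcal/mol of each other; in free energy (low modes after Grimme, 1 M) the first reaction's is the higher by 13.6 kcal/mol.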